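Which ring of atoms carries the bond changes in `C[C:1]1=[CH:3]C[CH:5]=[CH:8]1.N#C/[CH:6]=[CH:4]/C#N>>C[C:1]1=[CH:8][C@@H:5]2C[C@H:3]1[C@@H:6](C#N)[C@@H:4]2C#N`?

As drawn, from left to right, this step is a Diels-Alder reaction.

At the saddle point the reacting atoms form a ring of six atoms: C3, C1, C8, C5, C4 and C6.

What does each molecule bring to that ring? The diene `C[C:1]1=[CH:3]C[CH:5]=[CH:8]1` is a ring of five carbons with double bonds at C3-C1 and C8-C5, joined through the single bond C1-C8. A methyl group sits on C1, C3, C5 and C8 each bear one hydrogen, and a methylene group links C3 and C5. The dienophile `N#C/[CH:6]=[CH:4]/C#N` is an alkene with its double bond at C6-C4, and each of these two carbons bears one hydrogen and one cyano group.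

Which bonds change? Two bonds form: C3-C6 and C5-C4. C3-C1, C8-C5 and C6-C4 each drop to a single bond, and C1-C8 rises to a double bond.

What is new in the product? `C[C:1]1=[CH:8][C@@H:5]2C[C@H:3]1[C@@H:6](C#N)[C@@H:4]2C#N` is a bridged bicyclic compound: the methylene group now bridges C3 and C5, C6 bears C3 and a cyano group, and C4 bears C5 and a cyano group.

Measured from the separated molecules, the two barriers share one level, B3LYP-D3(BJ)/def2-SVP in the gas phase, which also gave geometries and harmonic frequencies; in this class two molecules meet at the saddle point.

To the electronic barrier is added the change in zero-point energy, the energy that a molecule's vibrations keep even at absolute zero.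

This step's barrier is 4.7 kcal/mol in electronic energy and 6.6 kcal/mol with zero-point energy: a correction of +1.9 kcal/mol.

In the 3,922 steps counted for this class the median correction is +1.7 kcal/mol, four in five from +1.3 kcal/mol to +2.1 kcal/mol; this step's correction lies inside that range.

An estimate for a further step of the class: its electronic barrier and 1.7 kcal/mol on top, give or take 0.4 kcal/mol; at least four counted steps in five bear that out.

Tried on this step: 4.7 kcal/mol and 1.7 kcal/mol add up to 6.4 kcal/mol; the calculation gives 6.6 kcal/mol: 0.2 kcal/mol off, inside the margin.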